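Start at the reactant end of the path, where every bond is still as drawn in the two separate molecules. Here is the drawing to work from: `c1ccc([C:8]#[N+:5][CH2-:7])cc1.C[C:3]#[C:1]c1ncco1>>C[C:3]1=[C:1](c2ncco2)[C:8](c2ccccc2)=[N:5][CH2:7]1`. As drawn, from left to right, this step is a 1,3-dipolar cycloaddition of a nitrile ylide to an alkyne.

Take the nitrile ylide `[CH2-:7][N+:5]#[C:8]c1ccccc1` to begin with. It is built on a chain of three atoms: C8, N5 and C7. C8 has a triple bond to N5 as drawn and carries a phenyl ring. N5 bears the formal positive charge. C7 is a methylene end with the formal negative charge. The chain therefore has two carbon ends, one with an aromatic ring on it and one with two hydrogens.

The alkyne `C[C:3]#[C:1]c1ncco1` has C1 and C3 as the two carbons of its triple bond, and neither of them bears a hydrogen. C3 carries a methyl group. C1 carries an oxazole ring, joined through the ring carbon that stands between the ring oxygen and the ring nitrogen.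

Now the bookkeeping a chemist does with a pencil. Two bonds form in this step, and none breaks. C8-C1 forms, joining the phenyl-bearing end of the ylide to the oxazole-bearing alkyne carbon. C7-C3 forms, joining the methylene end to the methyl-bearing alkyne carbon. C1-C3, a triple bond in the alkyne, stands as a double bond in the product.

The product `C[C:3]1=[C:1](c2ncco2)[C:8](c2ccccc2)=[N:5][CH2:7]1` is a neutral molecule with a five-membered ring that holds one nitrogen and four carbons. Going round that ring from N5, the atoms run C7, C3, C1, C8 and back to N5. C8 and N5 are joined by a double bond as drawn. C7 is the one saturated ring carbon and still has its two hydrogens. C3 keeps its methyl group, C1 its oxazole ring and C8 its phenyl ring, so the oxazole and phenyl rings sit on neighbouring ring atoms, and the methyl group sits next to the methylene carbon.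

Energies are electronic, at B3LYP-D3(BJ)/def2-SVP in the gas phase, counted from the complex of the two partners; how far a bond has come means the share made of its change in Wiberg bond order between the path's two ends. The step has a barrier of 11.4 kcal/mol and a reaction energy of -84.4 kcal/mol. The saddle point in numbers: C8-C1 2.50 Å (bond order 0.16) and C7-C3 2.43 Å (bond order 0.22). 18%: so far, on the mean, the two forming bonds have come at the saddle point; over 94 steps of the class, computed alike, the median is 18%, and the middle eight tenths run from 15% to 20%: this step lies inside that span. Halved at the median of their reaction energies, -88.7 kcal/mol, these steps show a median of 17% at the saddle points of the more downhill half and of 19% in the other half: in this class the bonds have come less far at the saddle points of the more downhill steps; this step is of the less downhill half. The 159 classes computed alike, cut in three by their median reaction energies: in the most downhill third (-108.0 kcal/mol to -34.6 kcal/mol) the classes' saddle points lie at a median of 26%, in the middle third at 39%, in the third at the uphill end (-9.5 kcal/mol to +38.3 kcal/mol) at 51%; this step's class, at -88.7 kcal/mol, is of the first third; for related steps textbooks know this direction, the more downhill the earlier the saddle point, as the Hammond postulate. A next step of this step's class has 3 points to allow for around the class's median: eight of ten or more of its steps keep within that; less far the more downhill that next step is.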